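In `[CH:9]#[N+:1][NH-:4].CC(=O)N[CH:2]=[CH2:3]>>CC(=O)N[C@H:2]1[CH:9]=[N:1][NH:4][CH2:3]1` two bonds have to be made, C9-C2 and N4-C3, and none has to be broken outright: C9-N1 drops to a double bond and C2-C3 drops to a single bond. As drawn, from left to right, this step is a 1,3-dipolar cycloaddition of a nitrile imine to an alkene. The nitrile imine `[CH:9]#[N+:1][NH-:4]` is a chain of three heavy atoms: C9, N1 and N4. C9 is the carbon end; it bears one hydrogen and is triple-bonded to N1. N1 stands in the middle of the chain, carries a formal positive charge and has a single bond to N4. N4 is the nitrogen end; it bears one hydrogen and a formal negative charge. The molecule as a whole is neutral, and it has no substituent beyond those two hydrogens. The alkene `[CH2:3]=[CH:2]NC(C)=O` has two unlike ends. C2 bears one hydrogen and the amide nitrogen, and that nitrogen keeps its own hydrogen and carries an acetyl group. C3 is a methylene end with two hydrogens. The amide group stands outside the list of changing bonds. The new bonds join the carbon end of the nitrile imine to the substituted alkene carbon, C2, and its nitrogen end to the methylene end, C3. At the saddle point the reacting atoms C9, N1, N4, C3 and C2 form a ring of five atoms. The product `CC(=O)N[C@H:2]1[CH:9]=[N:1][NH:4][CH2:3]1` has a new five-membered ring of three carbons and two nitrogens; both formal charges are gone, N4 keeps its hydrogen, and C2 holds the amide group at a stereocentre. Both barriers are electronic energies in the gas phase, counted from the separated molecules, on geometries from B3LYP-D3(BJ)/def2-SVP. -5.7 kcal/mol: by so much this step's barrier moves from B3LYP/def2-SVP, 12.8 kcal/mol, to B3LYP-D3(BJ)/def2-SVP, 7.1 kcal/mol. Eight of ten of the 173 steps of its class computed alike show a move between -7.9 kcal/mol and -5.7 kcal/mol, with a median of -6.6 kcal/mol: this step lies at the upper edge of that span. Add the class's median to a barrier at B3LYP/def2-SVP: in eight of ten or more of these steps the sum lay within 1.3 kcal/mol of the barrier at B3LYP-D3(BJ)/def2-SVP; on a next step of the class allow for as much. This step's own sum, 6.2 kcal/mol, misses its barrier at B3LYP-D3(BJ)/def2-SVP by 0.9 kcal/mol: within the allowance.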